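`C[n:3]1[n:2][n:9][c:8](CC2CCCC2)[n:1]1`

Look at what you have on the board, a ring with a methyl group on N3 and a cyclopentylmethyl group on C8: `C[n:3]1[n:2][n:9][c:8](CC2CCCC2)[n:1]1>>C[N-:3][N+:1]#[C:8]CC1CCCC1.[N:2]#[N:9]`. The ring has five atoms, four of them nitrogen and one carbon. Which bonds have to go? C8-N9 and N3-N2 break. N2 and N9 leave as dinitrogen, and N3, N1 and C8 stay joined in the other product. The step drawn here, read from left to right, is a loss of dinitrogen from a 2,5-disubstituted tetrazole to a nitrile imine.

What should this cost? The forecaster reasoned that the ring would have to give up its aromatic stabilization before anything was gained. It reasoned that the two alkyl groups would do nothing to delocalize the formal charges of the nitrile imine. The forecaster expected the two ring bonds to break with weak help from the substituents. The forecaster thought that dinitrogen would only partly repay the lost ring stabilization, so the products should lie above the reactant.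

Now you need a number, and a convention for it. Unless something else is named, an energy here is an electronic energy at ωB97M-V/def2-TZVP on geometries from B3LYP-D3(BJ)/def2-SVP in the gas phase, and a barrier is counted from the reactant at its lowest located minimum. For this saddle point the calculation arrives at a 50.3 kcal/mol barrier in electronic energy above the reactant at its lowest located minimum at ωB97M-V/def2-TZVP//B3LYP-D3(BJ)/def2-SVP in the gas phase. The blind forecast of 44.0 kcal/mol for the barrier in electronic energy above the reactant at its lowest located minimum at ωB97M-V/def2-TZVP//B3LYP-D3(BJ)/def2-SVP in the gas phase came out 6.3 kcal/mol too low.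

Is that the only barrier you can quote? Take the kinds of energy in turn. With zero-point energy you have a 46.6 kcal/mol barrier in electronic energy with zero-point energy above the reactant at its lowest located minimum at ωB97M-V/def2-TZVP//B3LYP-D3(BJ)/def2-SVP in the gas phase. The enthalpy version is a 47.2 kcal/mol barrier in enthalpy above the reactant at its lowest located minimum at ωB97M-V/def2-TZVP//B3LYP-D3(BJ)/def2-SVP in the gas phase. The free energy of activation is the gap in free energy between the saddle point and the reactant, and it is the quantity that enters a rate. Here you get a 46.4 kcal/mol barrier in free energy (harmonic, 1 atm) above the reactant at its lowest located minimum at ωB97M-V/def2-TZVP//B3LYP-D3(BJ)/def2-SVP in the gas phase. Treating the low modes differently yields a 46.2 kcal/mol barrier in free energy (low modes after Grimme, 1 atm) above the reactant at its lowest located minimum at ωB97M-V/def2-TZVP//B3LYP-D3(BJ)/def2-SVP in the gas phase. Changing the standard state leaves you with a 46.4 kcal/mol barrier in free energy (harmonic, 1 M) above the reactant at its lowest located minimum at ωB97M-V/def2-TZVP//B3LYP-D3(BJ)/def2-SVP in the gas phase and a 46.2 kcal/mol barrier in free energy (low modes after Grimme, 1 M) above the reactant at its lowest located minimum at ωB97M-V/def2-TZVP//B3LYP-D3(BJ)/def2-SVP in the gas phase.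

What if you keep the geometries and change the level? The barrier in electronic energy above the reactant at its lowest located minimum in the gas phase, always with the saddle point and the minima on both sides as optimised at B3LYP-D3(BJ)/def2-SVP, comes to 43.3 kcal/mol at B3LYP-D3(BJ)/def2-SVP, 39.9 kcal/mol at B3LYP-D3(BJ)/def2-TZVP, 49.5 kcal/mol at M06-2X/def2-TZVP, 51.0 kcal/mol at ωB97X-D/def2-TZVP and 50.3 kcal/mol at ωB97M-V/def2-TZVP. Measured from the geometry's own level, in electronic energy in the gas phase, the change from B3LYP-D3(BJ)/def2-SVP to B3LYP-D3(BJ)/def2-TZVP//B3LYP-D3(BJ)/def2-SVP lowers the barrier, counted from the reactant at its lowest located minimum, by 3.4 kcal/mol. Next, in electronic energy in the gas phase, the change from B3LYP-D3(BJ)/def2-SVP to M06-2X/def2-TZVP//B3LYP-D3(BJ)/def2-SVP raises the barrier, counted from the reactant at its lowest located minimum, by 6.2 kcal/mol. Then, in electronic energy in the gas phase, the change from B3LYP-D3(BJ)/def2-SVP to ωB97X-D/def2-TZVP//B3LYP-D3(BJ)/def2-SVP raises the barrier, counted from the reactant at its lowest located minimum, by 7.7 kcal/mol.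

And if you surround the molecule with a continuum? For toluene, going from the gas phase to a conductor-like polarizable continuum model of toluene at B3LYP-D3(BJ)/def2-SVP, in electronic energy, raises the barrier, counted from the reactant at its lowest located minimum, by 1.8 kcal/mol. With the second toluene model, going from the gas phase to the SMD (solvation model based on density) continuum model of toluene at B3LYP-D3(BJ)/def2-SVP, in electronic energy, raises the barrier, counted from the reactant at its lowest located minimum, by 1.9 kcal/mol. For acetonitrile, going from the gas phase to a conductor-like polarizable continuum model of acetonitrile at B3LYP-D3(BJ)/def2-SVP, in electronic energy, raises the barrier, counted from the reactant at its lowest located minimum, by 3.1 kcal/mol. With the second acetonitrile model, going from the gas phase to the SMD (solvation model based on density) continuum model of acetonitrile at B3LYP-D3(BJ)/def2-SVP, in electronic energy, raises the barrier, counted from the reactant at its lowest located minimum, by 3.6 kcal/mol.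

Where does the step lead? The geometry's own level has a 23.9 kcal/mol reaction energy in electronic energy between the minima at the two ends of the path at B3LYP-D3(BJ)/def2-SVP in the gas phase. The step also has a 25.5 kcal/mol reaction energy in electronic energy between the minima at the two ends of the path at ωB97M-V/def2-TZVP//B3LYP-D3(BJ)/def2-SVP in the gas phase. You can quote a 27.3 kcal/mol reaction energy in electronic energy between the separate, relaxed molecules of the two sides at ωB97M-V/def2-TZVP//B3LYP-D3(BJ)/def2-SVP in the gas phase. The blind forecast of 21.0 kcal/mol for the reaction energy in electronic energy between the separate, relaxed molecules of the two sides at ωB97M-V/def2-TZVP//B3LYP-D3(BJ)/def2-SVP in the gas phase came out 6.3 kcal/mol too low.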